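The azimine `C/[N:7]=[N+:8](\C)[N-:2]C(=O)OC` carries a methoxycarbonyl group on N2, the nitrogen with the formal negative charge. N8, the central nitrogen with the formal positive charge, carries a methyl group, and so does N7, the nitrogen joined to N8 by the drawn double bond. In the alkyne `[CH:4]#[C:1]C(F)(F)F` the triple bond joins C1, which bears the trifluoromethyl group, to C4, the terminal carbon with its hydrogen. The reaction as drawn is `COC(=O)[N-:2]/[N+:8](C)=[N:7]/C.FC(F)(F)[C:1]#[CH:4]>>COC(=O)[N:2]1[N:8](C)[N:7](C)[C:1](C(F)(F)F)=[CH:4]1`.

The step drawn here, read from left to right, is a 1,3-dipolar cycloaddition of an azimine to an alkyne.

Read across the arrow, N7-C1 forms and N2-C4 forms. The drawn product `COC(=O)[N:2]1[CH:4]=[C:1](C(F)(F)F)[N:7](C)[N:8]1C` is a ring of five atoms, three nitrogens and two carbons. Bond orders are Wiberg bond orders in the IAO basis. In the same step N7-N8 drops to a single bond and C1-C4 drops to a double bond. N8-N2 is drawn as a single bond on both sides of the arrow. The methoxycarbonyl group stays on N2, and the two methyl groups stay on N7 and N8. The trifluoromethyl group stands on the ring carbon bonded to N7, and the hydrogen stands on the ring carbon bonded to N2.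

The structures leave several questions open. Where on the path does the transition state lie? How high does the energy stand there? In how many stages does the path run? Where on the stretch of changing bonds does each new bond reach the midpoint of its change? And what energy separates the two ends of the path?

What follows is electronic energy at B3LYP-D3(BJ)/def2-SVP in the gas phase wherever nothing else is named, with each barrier counted from the complex of the two partners. The two distances to watch along the path are N7-C1 and N2-C4, each with its bond order. 24% into the stretch of the path in which the bonds change, the electronic energy at B3LYP-D3(BJ)/def2-SVP in the gas phase stands at 12.0 kcal/mol above the complex of the two partners; N7-C1 is 2.42 Å long (bond order 0.13), N2-C4 is 2.36 Å long (0.15).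

Next in view is the top of the profile and its place on the path. The transition state comes at 42% of the stretch of the path in which the bonds change, and judged by how far the bond changes have come, the transition state is early. The calculation gives a barrier in electronic energy above the complex of the two partners at B3LYP-D3(BJ)/def2-SVP in the gas phase that comes to 14.3 kcal/mol. Beside it stands a barrier in electronic energy above the complex of the two partners at ωB97M-V/def2-TZVP//B3LYP-D3(BJ)/def2-SVP in the gas phase that comes to 15.5 kcal/mol. As for the stages, the path runs in one stage.

Now the midpoints of the two bond changes. N7-C1 reaches half of its change at 59% of the stretch of the path in which the bonds change, and N2-C4 reaches half of its change at 55% of that stretch.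

Past the transition state, the same two distances and the sign of the energy are the things to read. 76% into the stretch of the path in which the bonds change, the electronic energy at B3LYP-D3(BJ)/def2-SVP in the gas phase stands at 7.4 kcal/mol below the complex of the two partners; N7-C1 is 1.81 Å long (bond order 0.78), N2-C4 is 1.65 Å long (0.84). The point at 76% of that stretch is not the path's end: its energy stands 43.0 kcal/mol above the minimum at the product end of the path. The step as a whole comes with a reaction energy in electronic energy between the minima at the two ends of the path at B3LYP-D3(BJ)/def2-SVP in the gas phase that comes to -50.4 kcal/mol.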